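`CC[C:6]#[N+:5][O-:3].FC(F)(F)Oc1ccc([C:9]#[N:8])cc1`

What is the barrier of this step, when one saddle point can be quoted as several different numbers?

The bonds change in a ring of five atoms, O3, N5 and C6 in the one molecule and C9 and N8 in the other, as the reaction `CC[C:6]#[N+:5][O-:3].FC(F)(F)Oc1ccc([C:9]#[N:8])cc1>>CC[c:6]1[n:5][o:3][c:9](-c2ccc(OC(F)(F)F)cc2)[n:8]1` draws them. O3, N5 and C6 form a chain, and C9 and N8 are the two atoms of the cyano group. The step drawn here, read from left to right, is a 1,3-dipolar cycloaddition of a nitrile oxide to a cyano group. C6-N8 and O3-C9 are the two new bonds, and the closed ring carries the ethyl group on C6 and the aryl group on C9.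

How high is the climb to the saddle point? How far does that figure move with the kind of energy, with the level of theory and with the medium?

One convention comes before any answer: unless the sentence names something else, read every energy as electronic energy at ωB97M-V/def2-TZVP on geometries from B3LYP-D3(BJ)/def2-SVP in the gas phase and every barrier as measured from the separated molecules. On that footing the calculation finds a barrier that comes to 11.8 kcal/mol in electronic energy above the separated molecules at ωB97M-V/def2-TZVP//B3LYP-D3(BJ)/def2-SVP in the gas phase.

Zero-point energy is the vibrational energy that a molecule keeps even in its lowest state. With this term the step has a barrier that comes to 12.4 kcal/mol in electronic energy with zero-point energy above the separated molecules at ωB97M-V/def2-TZVP//B3LYP-D3(BJ)/def2-SVP in the gas phase.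

Enthalpy is the next kind, and here the step shows a barrier that comes to 12.0 kcal/mol in enthalpy above the separated molecules at ωB97M-V/def2-TZVP//B3LYP-D3(BJ)/def2-SVP in the gas phase.

Free energy comes after that, with a barrier that comes to 25.4 kcal/mol in free energy (harmonic, 1 atm) above the separated molecules at ωB97M-V/def2-TZVP//B3LYP-D3(BJ)/def2-SVP in the gas phase.

Turning to the treatment of the low modes, the calculation has a barrier that comes to 26.3 kcal/mol in free energy (low modes after Grimme, 1 atm) above the separated molecules at ωB97M-V/def2-TZVP//B3LYP-D3(BJ)/def2-SVP in the gas phase.

The standard state is the last term. The harmonic treatment now shows a barrier that comes to 23.5 kcal/mol in free energy (harmonic, 1 M) above the separated molecules at ωB97M-V/def2-TZVP//B3LYP-D3(BJ)/def2-SVP in the gas phase. With the low modes treated as before, the step has a barrier that comes to 24.4 kcal/mol in free energy (low modes after Grimme, 1 M) above the separated molecules at ωB97M-V/def2-TZVP//B3LYP-D3(BJ)/def2-SVP in the gas phase.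

Now the level of theory. Level after level on the same structures (the saddle point and the minima on both sides, from B3LYP-D3(BJ)/def2-SVP), the barrier in electronic energy above the separated molecules in the gas phase reads 8.5 kcal/mol at B3LYP-D3(BJ)/def2-SVP, 7.8 kcal/mol at B3LYP-D3(BJ)/6-31G(d), 11.4 kcal/mol at B3LYP-D3(BJ)/def2-TZVP, 13.2 kcal/mol at M06-2X/6-311+G(d,p) and 11.8 kcal/mol at ωB97M-V/def2-TZVP. In a direct comparison, set against B3LYP-D3(BJ)/def2-SVP, B3LYP-D3(BJ)/def2-TZVP//B3LYP-D3(BJ)/def2-SVP raises the barrier, counted from the separated molecules, by 2.9 kcal/mol; both barriers are in electronic energy in the gas phase. Likewise, set against B3LYP-D3(BJ)/def2-SVP, M06-2X/6-311+G(d,p)//B3LYP-D3(BJ)/def2-SVP raises the barrier, counted from the separated molecules, by 4.7 kcal/mol; both barriers are in electronic energy in the gas phase.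

The medium comes last. In the first continuum setting, the barrier, counted from the separated molecules, rises by 5.0 kcal/mol on the way from the gas phase into a conductor-like polarizable continuum model of acetonitrile, at B3LYP-D3(BJ)/def2-SVP, in electronic energy. In the second, the barrier, counted from the separated molecules, rises by 2.6 kcal/mol on the way from the gas phase into a conductor-like polarizable continuum model of toluene, at B3LYP-D3(BJ)/def2-SVP, in electronic energy.

Where does the step lead? The step has a -54.0 kcal/mol reaction energy in electronic energy between the minima at the two ends of the path at ωB97M-V/def2-TZVP//B3LYP-D3(BJ)/def2-SVP in the gas phase. The path shows a -48.5 kcal/mol reaction energy in electronic energy between the minima at the two ends of the path at B3LYP-D3(BJ)/def2-SVP in the gas phase.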